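What has to happen to the bonds when this molecule comes apart: `C[Si](C)(C)O[C:5]1=[CH:4][C:8](=[O:10])[C:7](=[O:1])[N:3]1C>>C[Si](C)(C)O/[C:5](=[N:3]\C)[CH:4]=[C:8]=[O:10].[C-:7]#[O+:1]`?

Two bonds have to break, N3-C7 and C7-C8, and the bonds that are made are multiple bonds between atoms already joined. As drawn, from left to right, this step is a loss of carbon monoxide from a pyrrole-2,3-dione to an imidoylketene.

Take the reactant atom by atom. Its five ring atoms run N3, C5, C4, C8, C7 and back to N3. N3 is the ring nitrogen and carries a methyl group. C5 carries a trimethylsilyloxy group and is joined by a double bond to C4, which bears one hydrogen. C8 and C7 are neighbouring carbonyl carbons: C8 has a double bond to O10, and C7 has a double bond to O1. C7 is the one bonded to the ring nitrogen.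

Now look at where the two breaking bonds meet. Both end at C7, so C7 leaves the ring with O1 as its sole partner. That pair is carbon monoxide, and C7-O1 rises to a triple bond, drawn with a formal negative charge on C7 and a formal positive charge on O1.

The other four ring atoms remain as an open chain. In it, N3-C5 rises to a double bond, C8-C4 rises to a double bond, and C4-C5 drops to a single bond. N3 now bears its methyl group and C5, and C8 stands between two double bonds, one to C4 and one to O10. The methyl group and the trimethylsilyloxy group are the same on both sides of the arrow, and C4 keeps its hydrogen.

The geometries come from B3LYP-D3(BJ)/def2-SVP; the barriers, electronic energies in the gas phase, count from the reactant at its lowest located minimum. This step's barrier reads 44.8 kcal/mol at B3LYP-D3(BJ)/def2-SVP and 42.6 kcal/mol at ωB97M-V/def2-TZVP, a move by -2.2 kcal/mol. In its class, 125 steps computed alike, the same change comes to -2.7 kcal/mol in the median and to between -3.6 kcal/mol and -1.7 kcal/mol in eight of ten: this step lies inside that span. What to allow for on a next step of this class computed alike: 1.0 kcal/mol around the barrier at B3LYP-D3(BJ)/def2-SVP with the class's median added, as in eight of ten or more of these steps. For this step the sum is 42.1 kcal/mol and the barrier at ωB97M-V/def2-TZVP 42.6 kcal/mol: 0.5 kcal/mol apart, within the allowance; without the median added the miss is 2.2 kcal/mol; this step is itself among the 125 steps counted.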